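Bonds to make and break in `C[C:9](=[N:4]/N)/[N:8]=[C:2](\C)N>>C[C:9]1=[N:8][C:2](C)(N)[N:4]1N`, by label: C2-N4 forms and no bond breaks outright, and three others change order, namely C2-N8, C9-N8 and C9-N4. Steps of two public data sets, computed anew, with the same pattern of forming, breaking and order-changing bonds between the same elements make up its class.

Reactant first, as drawn. It is a neutral open chain with no ring anywhere, and the stretch that matters runs N4, C9, N8, C2. C9 carries a methyl group, a double bond to N4 and a single bond to N8. N4 carries an amino group beside its double bond to C9. N8 has two neighbours, C9 and C2, and no hydrogen on it. C2 carries a methyl group, an amino group and a double bond to N8. So the reactant holds two carbon-nitrogen double bonds, linked through a single bond between C9 and N8.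

Now the changes, one at a time. C2-N4 is the new bond, and it joins the two outer atoms of that stretch. C2-N8 drops to a single bond. C9-N4 drops to a single bond. C9-N8 rises to a double bond. No hydrogen changes place between the two structures, and both amino groups stay on the atoms that carry them in the reactant.

At the saddle point the reacting atoms C2, N4, N8 and C9 form a ring of four atoms.

What is new in the product `C[C:9]1=[N:8][C:2](C)(N)[N:4]1N` is a ring of four atoms with one double bond in it, C9-N8. C2 now bears four single bonds, to its methyl group, its amino group, N4 and N8. N4 now bears three single bonds, to its amino group, C9 and C2.

Gas phase, electronic energies, barriers from the minimum at the reactant end of the path; the geometries come from B3LYP-D3(BJ)/def2-SVP. From M06-2X/def2-TZVP to ωB97M-V/def2-TZVP this step's barrier goes from 57.9 kcal/mol to 55.6 kcal/mol: by -2.3 kcal/mol. Eight of ten of the 33 steps of its class computed alike show a move between -2.3 kcal/mol and -1.4 kcal/mol, with a median of -1.9 kcal/mol: this step lies at the lower edge of that span. The barrier at M06-2X/def2-TZVP with the class's median added came within 0.5 kcal/mol of the barrier at ωB97M-V/def2-TZVP in eight of ten or more of these steps: allow for as much on a next step of the class. For this step too the sum came within the allowance: 56.0 kcal/mol, 0.4 kcal/mol from its barrier at ωB97M-V/def2-TZVP; without the median added the miss is 2.3 kcal/mol; this step is one of the 33 steps counted.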